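An ethyl group and a pentafluorophenyl group sit on the same ring carbon of the reactant, and a methylene group lies between that carbon and the carbonyl carbon: `CC[C@@:7]1(c2c(F)c(F)c(F)c(F)c2F)[CH2:6][C:8](=O)[O:9]1>>CC[C:7](c1c(F)c(F)c(F)c(F)c1F)=[O:9].O=[C:8]=[CH2:6]`. The step drawn here, read from left to right, is a [2+2] cycloreversion of a beta-lactone to a ketene and a carbonyl compound. The reactant contains a four-membered ring, which runs through C7, C6, C8 and O9 and closes back to C7. C7 carries four different groups: the ethyl group, the pentafluorophenyl group, the methylene carbon C6 and the ring oxygen O9. It is a stereocentre as drawn. The aryl ring holds five fluorine atoms, one on each carbon other than the carbon attached to C7, with two of them on the carbons flanking that point of attachment. C6 bears two hydrogens and is joined to C7 and C8. C8 is the carbonyl carbon of the lactone: it bears a doubly bonded oxygen outside the ring and has single bonds to C6 and O9. O9 is the ester oxygen that links C8 to C7. Two ring bonds break, C6-C7 and O9-C8, and these two share no atom. The other two ring bonds, C6-C8 and C7-O9, also share no atom, and each rises to a double bond. The ring is gone and two molecules result. One is the ketone `CC[C:7](=[O:9])c1c(F)c(F)c(F)c(F)c1F`, in which C7 is a carbonyl carbon and no longer a stereocentre. The other is the ketene `[CH2:6]=[C:8]=O`, in which C8 bears two double bonds, one to C6 and one to its oxygen. On geometries from B3LYP-D3(BJ)/def2-SVP throughout: electronic energies in the gas phase, with barriers from the reactant at its lowest located minimum. This step's barrier reads 50.5 kcal/mol at B3LYP-D3(BJ)/def2-SVP and 47.7 kcal/mol at B3LYP-D3(BJ)/def2-TZVP, a move by -2.8 kcal/mol. The 164 steps of its class computed alike show -2.8 kcal/mol in the median for that change, eight of ten between -3.6 kcal/mol and -2.3 kcal/mol: this step lies inside that span. In eight of ten or more of these steps the class's median, added to the barrier at B3LYP-D3(BJ)/def2-SVP, gave the barrier at B3LYP-D3(BJ)/def2-TZVP to within 0.8 kcal/mol: on a next step of the class computed alike allow for that much. For this step the sum is 47.7 kcal/mol and the barrier at B3LYP-D3(BJ)/def2-TZVP 47.7 kcal/mol: 0.0 kcal/mol apart, within the allowance; with nothing added the two barriers lie 2.8 kcal/mol apart; this step is one of the 164 steps counted. With the geometries unchanged, a better level, ωB97M-V/def2-TZVP, gives this step a barrier of 56.4 kcal/mol.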